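`Br[CH2:8][C:1]([CH:4]=[N+:3]=[N-:2])=[O:7]`

Take the bonds C8-C4, C8-C1 and C4-N3, and keep them in view as you read the drawing: `Br[CH2:8][C:1]([CH:4]=[N+:3]=[N-:2])=[O:7]>>[N:2]#[N:3].Br[CH2:8][CH:4]=[C:1]=[O:7]`. As drawn, from left to right, this step is a Wolff rearrangement. What do you start from? One molecule, the diazo ketone `[N-:2]=[N+:3]=[CH:4][C:1](=[O:7])[CH2:8]Br`. Its carbonyl carbon C1 is double-bonded to O7 and carries two neighbours. One is the methylene carbon C8, which bears the bromine. The other is C4, which bears one hydrogen and the diazo group, with a formal positive charge on N3 and a formal negative charge on N2. What do you end with? Two molecules. One is dinitrogen, `[N:2]#[N:3]`, with N3 and N2 triply bonded. The other is the ketene `[O:7]=[C:1]=[CH:4][CH2:8]Br`. Which bonds change? C4-N3 breaks. C8 passes from C1 to C4: C8-C1 breaks and C8-C4 forms. C1-C4 rises to a double bond. The comparison is of electronic energies in the gas phase; the geometries come from B3LYP-D3(BJ)/def2-SVP and stay the same at both levels; each reaction energy is taken between the separate, relaxed molecules of the two sides. This step's reaction energy is -27.4 kcal/mol at B3LYP/def2-SVP and -24.3 kcal/mol at B3LYP-D3(BJ)/def2-SVP: the reaction energy shifts by +3.1 kcal/mol. For this class (110 counted steps), shifts run from +2.1 kcal/mol to +3.8 kcal/mol in eight cases of ten, with a median of +3.0 kcal/mol; this step, one of those counted, lies inside that span. With a further step of this class in hand, its reaction energy at B3LYP/def2-SVP plus 3.0 kcal/mol stands for the one at B3LYP-D3(BJ)/def2-SVP, give or take 0.9 kcal/mol (how far the span above reaches from its median); such a margin covers the move from one level to the other and says nothing of the error left at the second. On this step: -27.4 kcal/mol plus 3.0 kcal/mol gives -24.4 kcal/mol, where B3LYP-D3(BJ)/def2-SVP gives -24.3 kcal/mol; the difference, 0.1 kcal/mol, is inside the margin. This step's reaction energy is better taken from ωB97M-V/def2-TZVP, which on the same geometries gives -34.8 kcal/mol.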